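Take the reaction as drawn, `CO[C:9]([CH:8]=[CH2:6])=[CH2:3].CC(=O)[C:7]#[C:1]C(F)(F)F>>CO[C:9]1=[CH:8][CH2:6][C:1](C(F)(F)F)=[C:7](C(C)=O)[CH2:3]1`, and read off what sits at the reacting atoms. What does C9 carry in `[CH2:6]=[CH:8][C:9](=[CH2:3])OC`? A methoxy group, through its oxygen, and C9 is joined to C3, a methylene end, by a double bond and to C8 by a single bond. C8 carries one hydrogen and is joined by a double bond to C6, the other methylene end of the diene. And the partner `CC(=O)[C:7]#[C:1]C(F)(F)F`? Its two alkyne carbons each bear one group directly: C7 an acetyl group, through the carbonyl carbon, and C1 a trifluoromethyl group.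

The step drawn here, read from left to right, is a Diels-Alder reaction with an alkyne as the dienophile. Turning an acyl group about its bond to the alkyne carbon can give more than one saddle point, and only one of them is given here, so its barrier is not shown to be the lowest; in a check of twelve reactions of ester and ketone alkynes (b3lyp-d3bj with def2-svp, three starts each, one group turned) two or three were found, the next about as high as the lowest on ten.

Which atoms meet? The two ends of the diene meet the two alkyne carbons: C6 bonds to C1, and C3 bonds to C7. These two new bonds, C6-C1 and C3-C7, close the six-membered ring of `CO[C:9]1=[CH:8][CH2:6][C:1](C(F)(F)F)=[C:7](C(C)=O)[CH2:3]1`. C1 now bears C6 beside its trifluoromethyl group, and C7 bears C3 beside its acetyl group. What happens to the bonds of the diene? C9-C3 drops to a single bond, C6-C8 drops to a single bond, and C8-C9 rises to a double bond, which now carries the methoxy group at C9. And the alkyne? C1-C7 is a triple bond in `CC(=O)C#CC(F)(F)F` and a double bond in `COC1=CCC(C(F)(F)F)=C(C(C)=O)C1`.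

Electronic energies in the gas phase, barriers from the separated molecules; both levels on geometries from B3LYP-D3(BJ)/def2-SVP. At B3LYP/def2-SVP this step's barrier is 16.5 kcal/mol, at B3LYP-D3(BJ)/def2-SVP 6.8 kcal/mol: a move by -9.7 kcal/mol. Over 377 steps of the class, computed alike, that change has a median of -9.7 kcal/mol; its middle eight tenths run from -11.3 kcal/mol to -8.0 kcal/mol: this step lies inside that span. For a next step of this class computed alike, add the class's median to its barrier at B3LYP/def2-SVP and allow 1.7 kcal/mol either way for the barrier at B3LYP-D3(BJ)/def2-SVP: eight of ten or more of the counted steps lay inside. Left as they are, this step's two barriers are 9.7 kcal/mol apart; the median puts the sum at 6.8 kcal/mol, a distance of 0.0 kcal/mol: within the allowance. This step is not among the 377 steps counted. This step's barrier is better taken from ωB97M-V/def2-TZVP, which on the same geometries gives 14.3 kcal/mol.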